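A: The step as drawn is `CC[C:2]1=[C:5](OC)[C@H:3]2CC[C@@H:6]1[C:1]2=[O:4]>>CC[C:2]1=[CH:6]CC[CH:3]=[C:5]1OC.[C-:1]#[O+:4]`. On the reactant side an ethyl group sits on C2 and a methoxy group on C5, and those two carbons share the ring double bond. C5 is bonded to C3, and C2 is bonded to C6. The carbonyl carbon C1 joins C3 and C6, and a chain of two methylene groups joins them on the other side.

B: Which groups stand on the carbons bonded to C1?

A: Only hydrogens and ring atoms. C3 and C6 each carry one hydrogen and one methylene group. The methoxy-bearing C5 stands next to C3, and the ethyl-bearing C2 stands next to C6. C1 itself carries O4 and nothing else.

B: Which bonds have to change?

A: C3-C1 and C6-C1 break, two bonds in all, and C1 leaves with O4 as carbon monoxide. In the ring, C3-C5 rises to a double bond, C2-C6 rises to a double bond, and C5-C2 drops to a single bond; outside it, C1-O4 rises to a triple bond. The ring that stays has six members and holds a diene.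

A: The step drawn here, read from left to right, is a cheletropic loss of carbon monoxide from a cyclic ketone to a diene.

B: What would one expect from the structures alone, with no energy in hand?

A: The forecaster reasoned that the ethyl and methoxy groups would donate electrons toward the departing carbonyl carbon. That should lower the barrier slightly. The forecaster expected a low barrier for a bond-breaking step of this kind.

B: And the two bonds to the carbonyl carbon?

A: The forecaster reasoned that they would stretch in step because neither group was attached directly to a bridgehead. It argued that any imbalance from the two groups would be small. The forecaster judged the step strongly exothermic, and it concluded that the transition state would be early. A single saddle point should lead from the ketone to the diene and carbon monoxide, with no intermediate on the way.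

B: Fix the terms, then take me up the path. I want to watch the two bonds at C1.

A: Energies are given in electronic energy at B3LYP-D3(BJ)/def2-SVP in the gas phase, unless something else is named, and a barrier is counted from the minimum at the reactant end of the path. By bond order is meant the Wiberg bond order in the IAO basis, by charge the IAO charge. Those two bonds are the ones to watch, by length and by bond order. In the calculation, 26% into the stretch of the path in which the bonds change, the electronic energy at B3LYP-D3(BJ)/def2-SVP in the gas phase stands at 26.1 kcal/mol above the minimum at the reactant end of the path; C3-C1 is 1.90 Å long (bond order 0.64), C6-C1 is 1.81 Å long (0.71).

B: How high does the path go?

A: The calculation finds a 33.4 kcal/mol barrier in electronic energy above the minimum at the reactant end of the path at B3LYP-D3(BJ)/def2-SVP in the gas phase. Beside it stands a 37.0 kcal/mol barrier in electronic energy above the minimum at the reactant end of the path at ωB97M-V/def2-TZVP//B3LYP-D3(BJ)/def2-SVP in the gas phase. For the height itself, the blind forecast of 15.0 kcal/mol for the barrier in electronic energy above the minimum at the reactant end of the path at B3LYP-D3(BJ)/def2-SVP in the gas phase lies 18.4 kcal/mol under the calculated value.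

B: Where does that top lie among the bond changes?

A: The transition state comes at 46% of the stretch of the path in which the bonds change. As to its position, the blind forecast that the transition state would be early does not hold: judged by how far the bond changes have come, the transition state is central.

B: Do the two bonds at the carbonyl carbon change together, or one after the other?

A: At the transition state, C3-C1 and C6-C1 are about equally far along. Bond by bond, C3-C1 reaches half of its change at 42% of the stretch of the path in which the bonds change, and C6-C1 reaches half of its change at 44% of that stretch. Turning to the sequence, the blind forecast that the two bonds would change together along the path is left without a verdict here.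

B: How many stages does the path have?

A: The forecast that the path would run in one stage holds: the path has a single stage.

B: Go past the top, then. What is left of the two bonds at C1?

A: On the descent, 75% into the stretch of the path in which the bonds change, the electronic energy at B3LYP-D3(BJ)/def2-SVP in the gas phase stands at 24.5 kcal/mol above the minimum at the reactant end of the path; C3-C1 is 2.40 Å long (bond order 0.14), C6-C1 is 2.37 Å long (0.14). At 75% of that stretch the path is not yet at its end: the energy there lies 20.1 kcal/mol above the minimum at the product end of the path. The step has a reaction energy in electronic energy between the minima at the two ends of the path at B3LYP-D3(BJ)/def2-SVP in the gas phase that comes to 4.4 kcal/mol. At this level, the forecast that the step would be strongly exothermic does not hold.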